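Start with what you can read off `CO[c:6]1[cH:4][cH:1]o[cH:8]1.CCC/[CH:5]=[N:9]/C>>CCC[C@@H:5]1[C@H:8]2O[C@H:1]([CH:4]=[C:6]2OC)[N:9]1C`: a methoxy group sits on C6, right next to the reacting carbon C8, and the ring oxygen links C8 to the other reacting carbon, C1. On the second partner, a propyl group sits on C5 and a methyl group on N9. What has to happen? Two bonds form, C8-C5 and C1-N9. C5-N9, C1-C4 and C6-C8 drop to single bonds, and C6-C4 rises to a double bond. The step drawn here, read from left to right, is a hetero-Diels-Alder reaction of a diene with a heterodienophile. At the transition state the reacting atoms form a ring of six atoms, and the calculation has it endo, with propyl as the reference group.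

So how high is the barrier? In which kind of energy do you state it, and from which zero do you count it? Let us fix a convention: energies are given in electronic energy at ωB97M-V/def2-TZVP//B3LYP-D3(BJ)/def2-SVP in the gas phase and a barrier is counted from the separated molecules, unless something else is named. For this step you get a barrier that comes to 25.9 kcal/mol above the separated molecules, in electronic energy at ωB97M-V/def2-TZVP//B3LYP-D3(BJ)/def2-SVP in the gas phase.

Now go through the kinds of energy. Include zero-point energy and you reach a barrier that comes to 27.3 kcal/mol above the separated molecules, in electronic energy with zero-point energy at ωB97M-V/def2-TZVP//B3LYP-D3(BJ)/def2-SVP in the gas phase. What is the enthalpy of activation? It is the heat taken up per mole at constant pressure in reaching the saddle point. Here you find a barrier that comes to 26.7 kcal/mol above the separated molecules, in enthalpy at ωB97M-V/def2-TZVP//B3LYP-D3(BJ)/def2-SVP in the gas phase. Free energy brings you to a barrier that comes to 40.6 kcal/mol above the separated molecules, in free energy (harmonic, 1 atm) at ωB97M-V/def2-TZVP//B3LYP-D3(BJ)/def2-SVP in the gas phase. Treat the low modes differently and you arrive at a barrier that comes to 41.3 kcal/mol above the separated molecules, in free energy (low modes after Grimme, 1 atm) at ωB97M-V/def2-TZVP//B3LYP-D3(BJ)/def2-SVP in the gas phase. Now change the standard state: the harmonic treatment gives a barrier that comes to 38.8 kcal/mol above the separated molecules, in free energy (harmonic, 1 M) at ωB97M-V/def2-TZVP//B3LYP-D3(BJ)/def2-SVP in the gas phase. The treatment after Grimme gives a barrier that comes to 39.4 kcal/mol above the separated molecules, in free energy (low modes after Grimme, 1 M) at ωB97M-V/def2-TZVP//B3LYP-D3(BJ)/def2-SVP in the gas phase.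

What has been your zero so far? The separated molecules. The two partners also form a complex, and there you find a barrier that comes to 29.1 kcal/mol above the complex of the two partners, in electronic energy at ωB97M-V/def2-TZVP//B3LYP-D3(BJ)/def2-SVP in the gas phase. Free energy places the same saddle point at a barrier that comes to 33.2 kcal/mol above the complex of the two partners, in free energy (harmonic, 1 atm) at ωB97M-V/def2-TZVP//B3LYP-D3(BJ)/def2-SVP in the gas phase. How far apart do the two zeros lie? Counted from the complex of the two partners the barrier in electronic energy at B3LYP-D3(BJ)/def2-SVP in the gas phase is 4.5 kcal/mol higher than counted from the separated molecules. One caution: in a basis of this size each partner borrows the other's basis functions once the two are close, which lowers the complex and the transition state by a few kcal/mol against the separated molecules (basis-set superposition).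

Where does the step lead? The path has a reaction energy that comes to 0.0 kcal/mol between the minima at the two ends of the path, in electronic energy at B3LYP-D3(BJ)/def2-SVP in the gas phase. The step shows a reaction energy that comes to -6.2 kcal/mol between the minima at the two ends of the path, in electronic energy at ωB97M-V/def2-TZVP//B3LYP-D3(BJ)/def2-SVP in the gas phase.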